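Take the two molecules as they are drawn, and look first at what sits on the reacting atoms. In `COC(=O)[C:9](C(=O)OC)=[N+:6]=[N-:4]` you see C9 bearing two ester groups and bonded to N6. N6 in turn is bonded to N4, the terminal nitrogen. N6 carries a formal positive charge and N4 a formal negative one. In `c1coc([C:1]#[CH:5])c1` you see C1 bearing the furan ring, and C1 is joined by a triple bond to C5, the terminal carbon, which carries one hydrogen. One partner brings a chain of three atoms, C9, N6 and N4; the other brings the pair C1 and C5. Now put both sides of the step in front of you: `COC(=O)[C:9](C(=O)OC)=[N+:6]=[N-:4].c1coc([C:1]#[CH:5])c1>>COC(=O)[C:9]1(C(=O)OC)[N:6]=[N:4][C:1](c2ccco2)=[CH:5]1`. As drawn, from left to right, this step is a 1,3-dipolar cycloaddition of a diazo compound to an alkyne.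

Read the product side with me. Two bonds form, C9-C5 and N4-C1, and a ring closes through C9, N6, N4, C1 and C5. C9 then has four single bonds: two to the ester carbons, one to N6 and one to C5. C9-N6 drops to a single bond. C5-C1 is drawn triple in the alkyne and double in the ring. N6 and N4 carry no formal charge in the ring. C5 stands next to C9 and C1 next to N4, so the furan ring ends up on the carbon bonded to nitrogen. No bond of the furan ring or of the ester groups changes in the drawing.

Before you walk along the path, fix the terms of the account. What follows is electronic energy at B3LYP-D3(BJ)/def2-SVP in the gas phase, with each barrier counted from the complex of the two partners, wherever nothing else is named. Bond orders are Wiberg bond orders in the IAO basis.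

Now keep your eye on two pairs of atoms: C9 with C5, and N4 with C1. 26% of the way along the stretch of the path in which the bonds change, the electronic energy at B3LYP-D3(BJ)/def2-SVP in the gas phase lies 23.4 kcal/mol above the complex of the two partners; C9-C5 measures 2.27 Å (bond order 0.21), N4-C1 measures 2.34 Å (0.19).

Where does the transition state lie? 35% of the stretch of the path in which the bonds change lies before the transition state. Is that early or late? Early or late is judged here by the bond orders: on average the two forming bonds have come 29% of their way at the transition state (early under 40%, late over 60%), which makes it early; the place on the way, in per cent of the stretch, is a second measure. How high is the climb? The calculation gives a 24.4 kcal/mol barrier at B3LYP-D3(BJ)/def2-SVP in the gas phase, in electronic energy, above the complex of the two partners. Beside it stands a 26.7 kcal/mol barrier at ωB97M-V/def2-TZVP//B3LYP-D3(BJ)/def2-SVP in the gas phase, in electronic energy, above the complex of the two partners. The path has a single stage.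

Look again at C9-C5 and N4-C1. 73% of the way along the stretch of the path in which the bonds change, the electronic energy at B3LYP-D3(BJ)/def2-SVP in the gas phase lies 0.4 kcal/mol below the complex of the two partners; C9-C5 measures 1.69 Å (bond order 0.86), N4-C1 measures 1.86 Å (0.76). From the point at 73% of that stretch the energy has 31.7 kcal/mol yet to fall to the minimum at the product end of the path. Across the whole path you have a -32.1 kcal/mol reaction energy at B3LYP-D3(BJ)/def2-SVP in the gas phase, in electronic energy, between the minima at the two ends of the path.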